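Two bonds have to be made in `N#CC[C:7]#[N+:1][S-:4].FC(F)(F)[N:3]=[CH2:5]>>N#CC[C:7]1=[N:1][S:4][CH2:5][N:3]1C(F)(F)F`: C7-N3 and S4-C5. No bond breaks outright. N3-C5 drops to a single bond, and C7-N1, drawn triple on the left, is drawn double on the right. As drawn, from left to right, this step is a 1,3-dipolar cycloaddition of a nitrile sulfide to an imine. Partner A is `N#CC[C:7]#[N+:1][S-:4]`, which bears N1, S4 and C7, and partner B is `[CH2:5]=[N:3]C(F)(F)F`, which bears N3 and C5.

What sits on the reacting atoms? C7 carries a methylene group that ends in a cyano group, N3 carries a trifluoromethyl group, and C5 is a plain methylene end. S4 bears the formal negative charge and N1 the formal positive one. The product is a five-membered ring.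

The open questions come one at a time, and geometry comes first. How close have the reacting atoms come at the saddle point? The optimised structure has lengths of 2.17 Å for C7-N3 and 2.58 Å for S4-C5 at the transition state. In the closed ring, the path ends with C7-N3 measuring 1.42 Å at the product end of the path and S4-C5 measuring 1.85 Å.

How much bonding do those distances carry? Here the charges are IAO charges and the bond orders are of Wiberg's kind, in the IAO basis, at B3LYP-D3(BJ)/def2-SVP. The new contacts show a C7-N3 bond order of 0.25 at the transition state and an S4-C5 bond order of 0.35. How far has each of them come? C7-N3 has covered 23% of the way to its product bond order, and S4-C5 has covered 32% of the way to its product bond order. What has become of the two bonds that lose order? The same structure has a C7-N1 bond order of 2.26 and an N3-C5 bond order of 1.60.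

Where does this point lie between reactant and product? The two forming bonds have made 28% of their change in bond order on average, and the saddle point is early. Does anything stand between the two ends of the path? The path has a single stage.

Which partner gives electrons? Two pairings of occupied and empty orbitals are open, one in each direction. The gap from the HOMO of partner B to the LUMO of partner A at B3LYP-D3(BJ)/def2-SVP, 7.2 eV, is larger than the gap from the HOMO of partner A to the LUMO of partner B at B3LYP-D3(BJ)/def2-SVP, 4.6 eV. Do the charges on the atoms of the second new bond tell the same story? On partner A, the path starts with a charge of -0.09 e on S4 at the reactant end of the path and the saddle point has a charge of 0.04 e on S4 at the transition state. On partner B, the path starts with a charge of -0.05 e on C5 at the reactant end of the path and the saddle point has a charge of -0.11 e on C5 at the transition state.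

What does it cost to bend each partner into shape? Energies enter at this point, and the level is ωB97M-V/def2-TZVP//B3LYP-D3(BJ)/def2-SVP in the gas phase, the energies are given in free energy (low modes after Grimme, 1 M) and a barrier is counted from the separated molecules, unless something else is named. The electronic distortion energy of partner B at B3LYP-D3(BJ)/def2-SVP in the gas phase, 5.0 kcal/mol, is smaller than that of partner A, 13.3 kcal/mol. Set against that cost, the calculation finds an electronic interaction energy of -23.3 kcal/mol between the two distorted partners at the transition state at B3LYP-D3(BJ)/def2-SVP in the gas phase.

How high is the step, then? The climb comes out as an 11.3 kcal/mol barrier at ωB97M-V/def2-TZVP//B3LYP-D3(BJ)/def2-SVP in the gas phase, in free energy (low modes after Grimme, 1 M), above the separated molecules. And where does the step end? The computed path closes the ring with a -36.5 kcal/mol reaction energy at ωB97M-V/def2-TZVP//B3LYP-D3(BJ)/def2-SVP in the gas phase, in free energy (low modes after Grimme, 1 M), between the separate, relaxed molecules of the two sides.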